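`O[CH:3]=[O:9].C/[CH:6]=[CH:7]/C`

Four atoms make up the ring in which everything happens at the saddle point: C3 and O9 of the formic acid, C6 and C7 of the butene. The two starting molecules are `O[CH:3]=[O:9]` and `C/[CH:6]=[CH:7]/C`. The acid carries its hydroxyl group on C3, and each of the alkene carbons C6 and C7 carries one methyl group. In the product `C[C@H:6]1[C@@H:3](O)[O:9][C@@H:7]1C` the carbonyl carbon is tied to one alkene carbon and the carbonyl oxygen to the other. C6-C3 forms and C7-O9 forms. C7-C6 drops to a single bond, and C3-O9 drops to a single bond as well. What comes out is an oxetane, with the hydroxyl group still on C3 and the methyl groups still on C6 and C7.

For somebody who wants to plan with this step, the practical question is the height of the hill between the two separate molecules and that saddle point. A second question goes with it: what does the answer look like when the energy is taken again at other levels, on structures that were optimised only once? And what does the dispersion term do to the number?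

A word on conventions comes before any energy: the level is B3LYP-D3(BJ)/def2-SVP in the gas phase and the energies are given in electronic energy, unless something else is named; a barrier is counted from the separated molecules.

The dispersion term can be taken by itself, and the calculation finds that at B3LYP-D3(BJ)/def2-SVP, in electronic energy, the D3(BJ) dispersion term lowers the barrier, counted from the separated molecules, by 5.1 kcal/mol.

Now the barriers themselves, level by level: on the geometries optimised at B3LYP-D3(BJ)/def2-SVP, the saddle point's and those of the minima on both sides, the barrier in electronic energy above the separated molecules in the gas phase comes to 53.7 kcal/mol at B3LYP-D3(BJ)/def2-SVP, 58.8 kcal/mol at B3LYP/def2-SVP and 54.7 kcal/mol at ωB97M-V/def2-TZVP.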